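`CO[C:4]1(OC)[O:9][O:2][O:6][CH2:7]1`

Two methoxy groups sit on C4 and two hydrogens on C7 in the reaction `CO[C:4]1(OC)[O:9][O:2][O:6][CH2:7]1>>[O+:6]([O-:2])=[CH2:7].CO[C:4](OC)=[O:9]`. The step drawn here, read from left to right, is a cycloreversion of a primary ozonide to a carbonyl oxide and a carbonyl compound. The reactant `CO[C:4]1(OC)[CH2:7][O:6][O:2][O:9]1` is a five-membered ring of two carbons and three oxygens: C4 and C7 are bonded to each other, and a chain of single bonds through O9, O2 and O6 links C4 to C7, with O9 on C4 and O6 on C7. Two ring bonds break, C7-C4 and O2-O9, and the ring opens into two molecules. The carbonyl oxide `[CH2:7]=[O+:6][O-:2]` holds C7, O6 and O2: C7-O6 rises to a double bond, O6 carries the formal positive charge and O2 the formal negative charge. The other product, dimethyl carbonate `CO[C:4](=[O:9])OC`, holds C4, O9 and both methoxy groups, and O9-C4 rises to a double bond. The structures are the gas-phase ones throughout, and a solvent model is laid on them in single-point calculations; a barrier is counted from the reactant at its lowest located minimum; every barrier here is an electronic energy at B3LYP-D3(BJ)/def2-SVP. For this step a barrier of 14.5 kcal/mol in the gas phase stands beside one of 12.7 kcal/mol in a conductor-like polarizable continuum model of acetonitrile; the shift with the change of medium is -1.8 kcal/mol. Among the steps counted for the class, 32 in all, the median shift of the barrier is -3.1 kcal/mol; eight of ten lie between -3.6 kcal/mol and -2.4 kcal/mol; this step belongs to those counted and lies above that span. Should a further step of the class come up, the estimate of the barrier in the conductor-like model of acetonitrile is the value in the gas phase less 3.1 kcal/mol; the margin on that is 0.7 kcal/mol, the farthest that the span runs from its median; the margin speaks of the shift alone and leaves open whether the continuum model is right. For the step at hand, 14.5 kcal/mol less 3.1 kcal/mol gives 11.4 kcal/mol, beside 12.7 kcal/mol computed in the conductor-like model of acetonitrile; the two lie 1.3 kcal/mol apart, outside the margin; the barrier in the gas phase, left as it is, lies 1.8 kcal/mol from the value computed in the conductor-like model of acetonitrile.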